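`C[C@H:3]1[CH2:5][C:1](C(F)F)=[N:9]1`

Four atoms make up the ring of the reactant: C1, N9, C3 and C5. C1 bears the difluoromethyl group and is doubly bonded to N9. C3, the ring carbon on the other side of N9, bears a methyl group and one hydrogen. C5 is a methylene group that links C3 to C1. The reaction as drawn is `C[C@H:3]1[CH2:5][C:1](C(F)F)=[N:9]1>>C/[CH:3]=[N:9]/[C:1](C(F)F)=[CH2:5]`. The step drawn here, read from left to right, is a four-electron ring opening of a 1-azetine.

Reading the two sides against each other, C5-C3 breaks. C5-C1 rises to a double bond, N9-C3 rises to a double bond, and C1-N9 drops to a single bond. The product is an open chain in which the difluoromethyl group stays on C1, now beside a methylene end, and the methyl group stays on C3.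

The drawn structures say which bonds change; they carry no energy. The saddle point and the minima on both sides were optimised at B3LYP-D3(BJ)/def2-SVP in the gas phase, and each further level is a single point on those structures. How high is the saddle point at each level, and how large is each shift?

Barriers are counted from the reactant at its lowest located minimum; unless something else is named they are given in electronic energy, in the gas phase, at B3LYP-D3(BJ)/def2-SVP. For this ring opening the calculation finds a 31.9 kcal/mol barrier in electronic energy above the reactant at its lowest located minimum at B3LYP-D3(BJ)/def2-SVP in the gas phase. The next single point changes the basis set alone and comes to a 30.5 kcal/mol barrier in electronic energy above the reactant at its lowest located minimum at B3LYP-D3(BJ)/def2-TZVP//B3LYP-D3(BJ)/def2-SVP in the gas phase. A second functional, on the original basis set, yields a 34.9 kcal/mol barrier in electronic energy above the reactant at its lowest located minimum at PBE0-D3(BJ)/def2-SVP//B3LYP-D3(BJ)/def2-SVP in the gas phase. A third functional, on the basis set of the preceding single point but one, yields a 34.7 kcal/mol barrier in electronic energy above the reactant at its lowest located minimum at ωB97M-V/def2-TZVP//B3LYP-D3(BJ)/def2-SVP in the gas phase.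

Now the two ends of the step, the ring and the open chain. Between them the calculation has a -8.7 kcal/mol reaction energy in electronic energy between the separate, relaxed molecules of the two sides at B3LYP-D3(BJ)/def2-SVP in the gas phase. Next stands a -9.8 kcal/mol reaction energy in electronic energy between the separate, relaxed molecules of the two sides at B3LYP-D3(BJ)/def2-TZVP//B3LYP-D3(BJ)/def2-SVP in the gas phase. The second functional gives a -3.5 kcal/mol reaction energy in electronic energy between the separate, relaxed molecules of the two sides at PBE0-D3(BJ)/def2-SVP//B3LYP-D3(BJ)/def2-SVP in the gas phase. The third gives a -4.6 kcal/mol reaction energy in electronic energy between the separate, relaxed molecules of the two sides at ωB97M-V/def2-TZVP//B3LYP-D3(BJ)/def2-SVP in the gas phase.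

What remains is the barrier against the level of the geometry, taken in the same order. With the basis set changed, going from B3LYP-D3(BJ)/def2-SVP to B3LYP-D3(BJ)/def2-TZVP//B3LYP-D3(BJ)/def2-SVP, in electronic energy in the gas phase, lowers the barrier, counted from the reactant at its lowest located minimum, by 1.4 kcal/mol. With the second functional, going from B3LYP-D3(BJ)/def2-SVP to PBE0-D3(BJ)/def2-SVP//B3LYP-D3(BJ)/def2-SVP, in electronic energy in the gas phase, raises the barrier, counted from the reactant at its lowest located minimum, by 3.0 kcal/mol. Lastly, going from B3LYP-D3(BJ)/def2-SVP to ωB97M-V/def2-TZVP//B3LYP-D3(BJ)/def2-SVP, in electronic energy in the gas phase, raises the barrier, counted from the reactant at its lowest located minimum, by 2.9 kcal/mol.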